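`CC(=O)/[CH:4]=[N+:5](/C)[O-:2].COC(=O)CC[C:1]#[CH:7]>>COC(=O)CC[C:1]1=[CH:7][O:2][N:5](C)[C@@H:4]1C(C)=O`

`CC(=O)/[CH:4]=[N+:5](/C)[O-:2].COC(=O)OC[C:1]#[CH:7]>>COC(=O)OC[C:1]1=[CH:7][O:2][N:5](C)[C@@H:4]1C(C)=O`

Taken from left to right as drawn, each of the two reactions is a 1,3-dipolar cycloaddition of a nitrone to an alkyne.

The single change between the two structures lies in the alkyne: the (methoxycarbonyl)methyl member carries a (methoxycarbonyl)methyl group where the methoxycarbonyloxy member carries a methoxycarbonyloxy group. On the left-hand side of each reaction stand two molecules: the nitrone, which is the same in both members, and a terminal alkyne, whose triple bond joins C1 to the hydrogen-bearing C7. In the nitrone, C4 is doubly bonded to N5, which bears the positive formal charge and is joined to O2, the atom with the negative formal charge. The right-hand side of each reaction is one molecule, with a five-membered ring of C1, C7, O2, N5 and C4. Two bonds form, the same in both members: C4-C1 and O2-C7. The C4-N5 double bond drops to a single bond, and C1-C7, triple on the left-hand side, is a double bond on the right-hand side. The formal charges on N5 and O2 are absent from the right-hand side. No bond is lost outright. The changed group stands on none of these atoms. In both members, on both sides, it is attached to a methylene carbon, and that methylene carbon is bonded to C1. The group thus sits further off, separated from C1 by that one carbon.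

One definition serves both members: right-hand side less left-hand side, taken between the separate, relaxed molecules of the two sides; the same structures, those optimised at B3LYP-D3(BJ)/def2-SVP, are used at both levels; reaction energies are ranked with their signs, the more negative being the lower, and not ranked at 1.0 kcal/mol or less apart; only the level changes; the reaction energies stay electronic and in the gas phase.

Taken at B3LYP/def2-SVP, the reaction energy is -39.8 kcal/mol in the (methoxycarbonyl)methyl member's case and -42.0 kcal/mol in the methoxycarbonyloxy member's, so that the methoxycarbonyloxy member lies 2.2 kcal/mol lower.

For the reaction energy at B3LYP-D3(BJ)/def2-SVP the calculation returns -49.9 kcal/mol for the (methoxycarbonyl)methyl member and -52.0 kcal/mol for the methoxycarbonyloxy member, so that the methoxycarbonyloxy member lies 2.1 kcal/mol lower.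

The difference, the methoxycarbonyloxy member's reaction energy less the (methoxycarbonyl)methyl member's, is itself a reaction energy: that of a formal exchange, the methoxycarbonyloxy member's reaction run forwards and the (methoxycarbonyl)methyl member's run backwards.

The shifts from B3LYP/def2-SVP to B3LYP-D3(BJ)/def2-SVP are -10.1 kcal/mol (the (methoxycarbonyl)methyl member) and -10.0 kcal/mol (the methoxycarbonyloxy member); the difference was -2.2 kcal/mol and becomes -2.1 kcal/mol: a change of 0.1 kcal/mol.

The count for this class covers 482 pairs built from 461 reactions: signs aside, the median is 6.6 kcal/mol for a reaction energy's shift and 0.6 kcal/mol for a difference's change, and 1.2 kcal/mol bounds the change in eight pairs out of ten; ranking is possible at B3LYP/def2-SVP for 345 pairs: at B3LYP-D3(BJ)/def2-SVP the ranking comes out the same in 291, opposite in 1, too close to call in 53; the pairs counted for the class include this pair.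

For a pair of the class that was not counted, carry the difference at B3LYP/def2-SVP over unchanged; eight times out of ten the difference at B3LYP-D3(BJ)/def2-SVP lies within 1.2 kcal/mol of that; the ranking is kept in 291 of 345 ranked pairs; single reaction energies are shifted at least twice as much, 6.6 kcal/mol against 0.6 kcal/mol in the median; the accuracy of either level is not what these counts test.

Held against that rule, this pair's difference changes by 0.1 kcal/mol, within the rule's 1.2 kcal/mol; at B3LYP/def2-SVP as at B3LYP-D3(BJ)/def2-SVP, the lower reaction energy belongs to the methoxycarbonyloxy member.

How often such an estimate holds was counted on some computed cases of the class; for further cases it may hold less often.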